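A: Start at the reactant end of the path, with the open chain `COc1ccc(/[N:2]=[CH:6]/[N-:1][N+:9]#[C:8]C)cc1`. Read along it from the benzene ring: the methoxyphenyl group is attached to N2, N2 is double-bonded to C6, C6 carries one hydrogen and is joined to N1. N1 bears the formal negative charge, and N9 next to it bears the formal positive charge. N9 is triply bonded to C8, and C8 carries the methyl group.

B: And the other side of the arrow?

A: There we have `COc1ccc(-[n:2]2[c:8](C)[n:9][n:1][cH:6]2)cc1`. The product holds a five-membered ring with three nitrogens and two carbons. The methoxyphenyl group stays on N2, the methyl group on C8 and the hydrogen on C6.

As drawn, from left to right, this step is a ring closure of an N-imidoyl nitrile imine to a 4H-1,2,4-triazole.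

B: What has to close onto what?

A: C8, the carbon at the end of the chain with the methyl group, meets N2, the nitrogen with the methoxyphenyl group. One bond forms in the drawing: C8-N2 closes the ring. N1 and N9 stay bonded to each other, and C6 stays between N1 and N2.

B: And the bonds already there?

A: C6-N2 drops to a single bond and N1-C6 gains double-bond character. The chain draws C8-N9 as a triple bond.

B: What do the energies count from, and what do the bond orders mean?

A: Energies are given in electronic energy at B3LYP-D3(BJ)/def2-SVP in the gas phase, unless something else is named, and a barrier is counted from the minimum at the reactant end of the path. The charges are IAO charges and the bond orders are of Wiberg's kind, in the IAO basis.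

B: Take C8 and N2 near the reactant end of the path. Where do they stand?

A: For C8-N2, at 1% of the stretch of the path in which the bonds change the electronic energy at B3LYP-D3(BJ)/def2-SVP in the gas phase is 5.5 kcal/mol above the minimum at the reactant end of the path, with C8-N2 at 2.60 Å (bond order 0.12).

B: Where does the transition state lie?

A: The transition state lies at 14% of the stretch of the path in which the bonds change.

B: How high is the barrier?

A: The calculation finds a 5.9 kcal/mol barrier in electronic energy above the minimum at the reactant end of the path at B3LYP-D3(BJ)/def2-SVP in the gas phase. Beside it stands a 4.5 kcal/mol barrier in electronic energy above the minimum at the reactant end of the path at ωB97M-V/def2-TZVP//B3LYP-D3(BJ)/def2-SVP in the gas phase.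

B: Is that transition state early or late?

A: Judged by how far the bond change has come at the transition state, 11% (under 40% early, over 60% late), the transition state is early; the per cent of the stretch says where it lies on the way, which is another measure. The path runs in one stage.

B: And where does C8-N2 stand on the far side of the transition state?

A: On C8-N2, at 74% of the stretch of the path in which the bonds change the electronic energy at B3LYP-D3(BJ)/def2-SVP in the gas phase is 14.1 kcal/mol below the minimum at the reactant end of the path, with C8-N2 at 1.75 Å (bond order 0.86). The point at 74% of that stretch is not the path's end: its energy stands 36.6 kcal/mol above the minimum at the product end of the path. The step has a reaction energy of -50.7 kcal/mol in electronic energy between the minima at the two ends of the path at B3LYP-D3(BJ)/def2-SVP in the gas phase. B3LYP-D3(BJ)/def2-SVP puts this step's reaction energy too high: on the same geometries ωB97M-V/def2-TZVP gives -58.8 kcal/mol.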